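Before any number is believed, what do the drawn structures themselves say? In the reactant `C/[C:7](=N/N)[N:6](N)[C-:4]=[NH2+:2]`, N6 is the hub. It carries an amino group of its own, it is bonded to C7, and it is bonded to C4. C7 bears a methyl group and is doubly bonded to a nitrogen that carries an amino group. C4 is drawn with a negative formal charge and a double bond to N2, which holds two hydrogens and the positive formal charge. In the product `C[C:7](=N/N)/[C:4](=[N:6]/N)[NH2:2]`, C7 keeps its methyl group and its double bond to nitrogen, but its third neighbour is now C4.

What has to happen in between? C4-C7 forms and C7-N6 breaks, all in one step. C4-N2 drops to a single bond, leaving a plain amino group on C4, and C4-N6 rises to a double bond. The reacting atoms C4, N6 and C7 make a ring of three atoms at the saddle point. That saddle point and the minima on either side of it were optimised at B3LYP-D3(BJ)/def2-SVP; every other level named below is a single point on those geometries.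

How high is the climb, and how much does the answer depend on the level that is asked? A convention is needed before any energy: energies are given in electronic energy at B3LYP-D3(BJ)/def2-SVP in the gas phase, unless something else is named, and a barrier is counted from the minimum at the reactant end of the path.

What does the dispersion term alone do? The calculation gives a direct reply: at B3LYP-D3(BJ)/def2-SVP, in electronic energy, the D3(BJ) dispersion term moves the barrier, counted from the minimum at the reactant end of the path, by 0.6 kcal/mol, which counts as about the same.

What happens on leaving this level for another one with another basis set? According to the calculation, going from B3LYP-D3(BJ)/def2-SVP to M06-2X/def2-TZVP//B3LYP-D3(BJ)/def2-SVP, in electronic energy in the gas phase, raises the barrier, counted from the minimum at the reactant end of the path, by 1.2 kcal/mol. And the remaining level? Here the calculation finds that going from B3LYP-D3(BJ)/def2-SVP to ωB97M-V/def2-TZVP//B3LYP-D3(BJ)/def2-SVP, in electronic energy in the gas phase, raises the barrier, counted from the minimum at the reactant end of the path, by 2.6 kcal/mol.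

Which barriers stand behind these shifts? The calculation finds that, with the saddle point and the minima on both sides kept as optimised at B3LYP-D3(BJ)/def2-SVP, the barrier in electronic energy above the minimum at the reactant end of the path in the gas phase comes to 31.8 kcal/mol at B3LYP-D3(BJ)/def2-SVP, 32.3 kcal/mol at B3LYP/def2-SVP, 33.0 kcal/mol at M06-2X/def2-TZVP and 34.4 kcal/mol at ωB97M-V/def2-TZVP.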